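A: Two bonds change in `c1cc(ccc1Cl)[C@H](n1ncnn1)CC[N:1](C)C.C[CH2:6][Br:9]>>C[N+:1]([CH2:6]C)(CC[C@H](c1ccc(Cl)cc1)n1nncn1)C.[Br-:9]`: N1-C6 forms and C6-Br9 breaks.

B: What do the two sides look like around those atoms?

A: In the substrate N1 carries two methyl groups and a carbon chain; in the bromoethane C6 carries Br9 and a methyl group. In the product N1 bears four carbon substituents and a formal positive charge, and Br9 stands alone as bromide. The chlorophenyl group and the five-membered ring with its four nitrogens are drawn the same on both sides.

A: In kind, the step is a halide displacement at carbon by a tertiary amine.

B: How high is the barrier for that step? Is it one number or several, and what separates them?

A: Let us fix the convention: energies are gas-phase electronic energy, counted from the isolated molecules, if nothing else is said. Both geometries and energies were taken from the neural network potential OrbMol v2. The calculation gives a 21.2 kcal/mol barrier, in electronic energy, above the separated molecules. The path was traced from one initial conformer.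

B: That is bare electronic energy. Which other kind of energy is there for this saddle point?

A: Free energy, with low modes treated after Grimme. In that treatment each vibration's entropy lies between that of a harmonic oscillator and that of a free rotor, the softer vibrations standing nearer the rotor, while zero-point energy and enthalpy stay harmonic.

B: And the size of the shift?

A: The barrier from the isolated molecules goes up by 15.0 kcal/mol once free energy (298 K, 1 atm, Grimme's treatment of low modes) takes the place of electronic energy. The climb comes out as a 36.2 kcal/mol barrier, in free energy, above the separate molecules.

B: Is there a second zero for the same saddle point?

A: Yes, the minimum that the two partners form as a pair. The electronic barrier is 7.3 kcal/mol higher from the complex of both partners than from the separate molecules. That second count comes out as a 28.5 kcal/mol barrier, in electronic energy, above the partners' complex.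

B: And the free energy from that same zero?

A: It comes to a 30.2 kcal/mol barrier, in free energy, above the partners' complex. The potential imitates ωB97M-V with def2-TZVPD.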